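Let us begin with what the forecaster has in front of it: the drawn structures, the bonds that change, the level and the medium, and no number of the calculation. It cannot see a geometry, an energy or a bond order. We put the same step on the board: `COC(=O)C[N+:7](=[CH2:9])[O-:3].COC(=O)O[CH:8]=[CH2:4]>>COC(=O)C[N:7]1[CH2:9][CH2:4][C@@H:8](OC(=O)OC)[O:3]1`.

The step drawn here, read from left to right, is a 1,3-dipolar cycloaddition of a nitrone to an alkene.

Here partner A is `[CH2:9]=[N+:7]([O-:3])CC(=O)OC`, which bears O3, N7 and C9, and partner B is `[CH2:4]=[CH:8]OC(=O)OC`, which bears C4 and C8. Reading the drawing, N7 carries a methylene that leads to the ester group, C9 carries two hydrogens, and C8 carries the oxygen of the carbonate group. Two bonds form, C9-C4 and O3-C8, and a five-membered ring closes through O3, N7, C9, C4 and C8.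

Now the forecaster's reasoning. The forecaster reasoned that C9 was the electrophilic end of the dipole and that C4 was the nucleophilic end of the alkene. It reasoned that the bond between those two ends should be further along at the transition state than the bond from O3 to C8. The forecaster inferred the height of the barrier from the small nitrone carbon and the oxygen-activated alkene. It also expected an early transition state with long forming bonds, and it guessed an oxygen-carbon distance longer than the carbon-carbon one.

Let us turn to the calculation. The saddle point has a single imaginary frequency of 418i cm-1, and along the path the bonds change in one stage. How long are the two new bonds there? For the carbon-carbon bond, the optimised structure has C9-C4 measuring 2.17 Å at the transition state.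

The forecast of 2.15 Å for C9-C4 turned out 0.02 Å too short, which counts as a hit.

On the oxygen side of the ring, the same structure has O3-C8 measuring 2.14 Å.

The forecast of 2.40 Å for O3-C8 turned out 0.26 Å too long.

For scale, the finished ring has C9-C4 measuring 1.54 Å at the product end of the path and O3-C8 measuring 1.41 Å.

To ask how far each bond has come we need a scale of another kind: the bond orders are of Wiberg's kind, in the IAO basis and the charges are IAO charges, at B3LYP-D3(BJ)/def2-SVP. The two new bonds show a bond order of 0.39 for C9-C4 at the transition state and a bond order of 0.31 for O3-C8. Along the old framework we read a bond order of 1.37 for C9-N7, a bond order of 1.52 for C4-C8 and a bond order of 1.21 for N7-O3. Measured against the whole path, C9-C4 stands at 39% of its change in bond order, and O3-C8 stands at 30% of its change in bond order. On average the two forming bonds stand at 35% of their change in bond order, and the step has a synchronicity of 0.88 at the transition state. The motion across the saddle point involves the same two bonds: C9-C4 makes up 68% of the stretching of the two forming bonds in the imaginary mode, and O3-C8 makes up 32% of the stretching of the two forming bonds in the imaginary mode.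

That brings us to where the saddle point lies along the path. The blind forecast that the transition state would be early holds: the transition state is early.

Now the energies, with a convention before the first of them: unless the sentence names something else, read every energy as electronic energy at ωB97M-V/def2-TZVP on geometries from B3LYP-D3(BJ)/def2-SVP in the gas phase and every barrier as measured from the separated molecules. The step as a whole comes out at a reaction energy of -44.8 kcal/mol at ωB97M-V/def2-TZVP//B3LYP-D3(BJ)/def2-SVP in the gas phase, in electronic energy, between the separate, relaxed molecules of the two sides. How high is the climb on the way there? Keeping the structures of the saddle point and of the minima on both sides as B3LYP-D3(BJ)/def2-SVP gave them, the barrier in electronic energy above the separated molecules in the gas phase is 3.9 kcal/mol at B3LYP-D3(BJ)/def2-SVP, 5.5 kcal/mol at M06-2X/6-31G(d), 11.0 kcal/mol at M06-2X/def2-TZVP, 3.4 kcal/mol at PBE0-D3(BJ)/def2-SVP and 10.8 kcal/mol at ωB97M-V/def2-TZVP.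

The blind forecast of 12.0 kcal/mol for the barrier in electronic energy above the separated molecules at ωB97M-V/def2-TZVP//B3LYP-D3(BJ)/def2-SVP in the gas phase turned out 1.2 kcal/mol too high, which counts as a hit.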